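Bonds to make and break in `N#CC[C@:7]1(c2ccccc2)[CH2:2][C:1](=O)[O:3]1>>N#CC[C:7](c1ccccc1)=[O:3].O=[C:1]=[CH2:2]`: C2-C7 breaks, O3-C1 breaks, C7-O3 rises to a double bond, and C2-C1 rises to a double bond. The step drawn here, read from left to right, is a [2+2] cycloreversion of a beta-lactone to a ketene and a carbonyl compound. The reactant `N#CC[C@:7]1(c2ccccc2)[CH2:2][C:1](=O)[O:3]1` is a four-membered ring of C7, C2, C1 and O3. C1 is the lactone carbonyl carbon, with its carbonyl oxygen outside the ring. C2 is a methylene carbon carrying two hydrogens. O3 is the ring oxygen, bonded to C1 and C7. C7 is the one stereocentre as drawn, and beyond its two ring bonds it carries a phenyl ring and a cyanomethyl group. The product side is two separate molecules. One is the ketone `N#CC[C:7](=[O:3])c1ccccc1`, with C7 as its carbonyl carbon and O3 as its carbonyl oxygen; note for later that this ketone has no stereocentre as drawn. The other is the ketene `[CH2:2]=[C:1]=O`, with C2 as its methylene end and C1 as the carbon that holds the oxygen. The zero of every barrier is the reactant at its lowest located minimum; nothing was optimised in a solvent model: the gas-phase geometries are kept, and the energy in such a model is computed on them as they are; barriers are told in electronic energy, at B3LYP-D3(BJ)/def2-SVP. In a conductor-like polarizable continuum model of acetonitrile this step's barrier is 51.3 kcal/mol; in the SMD (solvation model based on density) continuum model of acetonitrile it is 51.9 kcal/mol: a change of +0.6 kcal/mol. Across the 167 steps counted in this class, the barrier shifts by a median of +0.5 kcal/mol, in eight of ten steps by +0.3 kcal/mol to +0.8 kcal/mol; this step belongs to those counted and lies within that span. Where a further step of this class comes in, to get the barrier in the SMD model of acetonitrile, add 0.5 kcal/mol to the one in the conductor-like model of acetonitrile; the margin on that is 0.3 kcal/mol, the farthest that the span runs from its median; the margin is as wide as the shift scatters in the class and says nothing of a model's accuracy; the margin of this class is larger than half of its median shift (0.3 kcal/mol against 0.5 kcal/mol): in eight of ten counted steps the barrier shifts the same way, by +0.3 kcal/mol at one end and +0.8 kcal/mol at the other. Carried out on this step, the rule gives 51.3 kcal/mol plus 0.5 kcal/mol, that is 51.8 kcal/mol; computed in the SMD model of acetonitrile, the barrier is 51.9 kcal/mol; the gap, 0.1 kcal/mol, lies inside the margin; the barrier in the conductor-like model of acetonitrile, left as it is, lies 0.6 kcal/mol from the value computed in the SMD model of acetonitrile.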